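Start at the reactant end of the path, with the whole step written out: `Cl[C:4]#[N+:2][N-:8]c1ccccc1.C[C:6]#[C:1]c1ccoc1>>C[c:6]1[n:8](-c2ccccc2)[n:2][c:4](Cl)[c:1]1-c1ccoc1`. The step drawn here, read from left to right, is a 1,3-dipolar cycloaddition of a nitrile imine to an alkyne.

I read it the way I read any scheme, by asking which atoms end up joined to which. Take the left-hand molecule atom by atom. C4 carries the chlorine and is drawn with a triple bond to N2, which bears the positive charge. N2 is joined to N8, which bears the negative charge and the phenyl ring. The other molecule is an internal alkyne: C6 carries a methyl group, C1 carries a furan ring, and the two are joined by a triple bond. The substituents stay where they are in the drawing: the chlorine on C4, the phenyl ring on N8, the methyl group on C6 and the furan on C1.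

On the right-hand side, C4, N2, N8, C6 and C1 make up one five-membered ring, a pyrazole with its two nitrogens side by side. Reading the two sides against each other, two bonds form: C4-C1 and N8-C6. The ring also holds C4-N2, N2-N8 and C1-C6, all three already present on the left. As drawn, the chlorine-bearing carbon ends up next to the furan-bearing carbon, and the phenyl-bearing nitrogen next to the methyl-bearing carbon.

From here on, read every energy as electronic energy at B3LYP-D3(BJ)/def2-SVP in the gas phase unless the sentence names something else, and every barrier as measured from the complex of the two partners. In the same way, by bond order is meant the Wiberg bond order in the IAO basis, by charge the IAO charge.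

I follow these four atoms through the stretch of the path in which the bonds change. Look at the pairs C4 and C1, and N8 and C6, which end up bonded. 1% into the stretch of the path in which the bonds change, the electronic energy at B3LYP-D3(BJ)/def2-SVP in the gas phase stands at 6.8 kcal/mol above the complex of the two partners; C4-C1 is 2.60 Å long (bond order 0.07), N8-C6 is 2.72 Å long (0.06).

Where on the path does the transition state lie? The transition state lies at 19% of the stretch of the path in which the bonds change. And how high does the path go there? The climb comes out as an 8.6 kcal/mol barrier at B3LYP-D3(BJ)/def2-SVP in the gas phase, in electronic energy, above the complex of the two partners. Beside it stands a 10.6 kcal/mol barrier at ωB97M-V/def2-TZVP//B3LYP-D3(BJ)/def2-SVP in the gas phase, in electronic energy, above the complex of the two partners. How much of the change in the two new bonds has happened at that point? The two forming bonds have made 14% of their change in bond order at the transition state, on average: by that measure (under 40% early, over 60% late) it is early; where it lies on the way, in per cent of the stretch, is another measure. The path runs in one stage.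

Now back to the atoms C4, C1, N8 and C6. 99% into the stretch of the path in which the bonds change, the electronic energy at B3LYP-D3(BJ)/def2-SVP in the gas phase stands at 75.6 kcal/mol below the complex of the two partners; C4-C1 is 1.46 Å long (bond order 1.20), N8-C6 is 1.46 Å long (1.15). The point at 99% of that stretch is not the path's end: its energy stands 28.3 kcal/mol above the minimum at the product end of the path. Overall the step has a reaction energy of -103.9 kcal/mol at B3LYP-D3(BJ)/def2-SVP in the gas phase, in electronic energy, between the minima at the two ends of the path.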